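`C[C:2](=[O:5])/[CH:1]=[CH:7]/C(F)(F)F.C1C[CH:3]=[CH:6]C1`

Which groups sit on the reacting atoms? C7 carries the trifluoromethyl group, and C2 carries a methyl group and the carbonyl oxygen O5. C1 links C2 to C7 and bears one hydrogen. C3 and C6 are the two alkene carbons of a five-membered ring, each with one hydrogen.

What happens to these atoms? The step as drawn is `C[C:2](=[O:5])/[CH:1]=[CH:7]/C(F)(F)F.C1C[CH:3]=[CH:6]C1>>C[C:2]1=[CH:1][C@@H:7](C(F)(F)F)[C@@H:3]2CCC[C@@H:6]2[O:5]1`. C7-C3 and O5-C6 are the two bonds that form. C1-C2 rises to a double bond, while C7-C1, C2-O5 and C3-C6 each drops to a single bond. As drawn, from left to right, this step is a hetero-Diels-Alder reaction of a heterodiene with an alkene. At the transition state the reacting atoms form a ring of six atoms, in the exo arrangement.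

What would the structures lead one to expect? The forecaster reasoned that the trifluoromethyl group would pull electron density out of the heterodiene. The forecaster judged the match with a plain alkene to be only moderate. It expected the oxygen end to form a weaker bond than a carbon end, and that should keep the barrier up. For the reaction energy, the forecaster expected a smaller gain than in a carbocyclic case because the carbonyl pi bond given up is strong. It also expected lost conjugation with the trifluoromethyl group to temper the gain, but that premise is mistaken: the group is saturated and has no pi bond to conjugate with the heterodiene.

How high is the barrier? What follows is electronic energy at ωB97M-V/def2-TZVP on geometries from B3LYP-D3(BJ)/def2-SVP in the gas phase, with each barrier counted from the separated molecules, wherever nothing else is named. The calculation finds a barrier of 22.6 kcal/mol in electronic energy above the separated molecules at ωB97M-V/def2-TZVP//B3LYP-D3(BJ)/def2-SVP in the gas phase. The blind forecast of 22.0 kcal/mol for the barrier in electronic energy above the separated molecules at ωB97M-V/def2-TZVP//B3LYP-D3(BJ)/def2-SVP in the gas phase turned out 0.6 kcal/mol too low, which counts as a hit.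

Does the starting point of the count matter? The two partners also form a complex, and that minimum is a zero of its own. From there the saddle point stands at a barrier of 28.2 kcal/mol in electronic energy above the complex of the two partners at ωB97M-V/def2-TZVP//B3LYP-D3(BJ)/def2-SVP in the gas phase. The distance between the two zeros has a second figure. Counted from the complex of the two partners the barrier in electronic energy at B3LYP-D3(BJ)/def2-SVP in the gas phase is 8.1 kcal/mol higher than counted from the separated molecules. Keep basis-set superposition in mind: with a double-zeta basis, partners that sit close use each other's basis functions, so the complex and the saddle point both come out a few kcal/mol too low relative to the separated molecules.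

What do other levels make of the same structures? One set of structures, the saddle point and the minima on both sides as optimised at B3LYP-D3(BJ)/def2-SVP, gives a barrier in electronic energy above the separated molecules in the gas phase of 14.4 kcal/mol at B3LYP-D3(BJ)/def2-SVP, 23.5 kcal/mol at B3LYP/6-31G(d), 14.1 kcal/mol at B3LYP-D3(BJ)/6-31G(d), 20.2 kcal/mol at M06-2X/6-311+G(d,p) and 22.6 kcal/mol at ωB97M-V/def2-TZVP. Three of these entries can be set against the first. With B3LYP-D3(BJ)/def2-SVP as the reference, B3LYP/6-31G(d)//B3LYP-D3(BJ)/def2-SVP gives a barrier, counted from the separated molecules, that is 9.1 kcal/mol higher, in electronic energy in the gas phase. With B3LYP-D3(BJ)/def2-SVP as the reference, B3LYP-D3(BJ)/6-31G(d)//B3LYP-D3(BJ)/def2-SVP moves the barrier, counted from the separated molecules, by no more than 0.3 kcal/mol, in electronic energy in the gas phase: the two values count as about the same. With B3LYP-D3(BJ)/def2-SVP as the reference, M06-2X/6-311+G(d,p)//B3LYP-D3(BJ)/def2-SVP gives a barrier, counted from the separated molecules, that is 5.8 kcal/mol higher, in electronic energy in the gas phase.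

Where does the step lead? The path has a reaction energy of -24.1 kcal/mol in electronic energy between the minima at the two ends of the path at B3LYP-D3(BJ)/def2-SVP in the gas phase. The step shows a reaction energy of -26.3 kcal/mol in electronic energy between the minima at the two ends of the path at ωB97M-V/def2-TZVP//B3LYP-D3(BJ)/def2-SVP in the gas phase. The two sides have a reaction energy of -36.5 kcal/mol in electronic energy between the separate, relaxed molecules of the two sides at ωB97M-V/def2-TZVP//B3LYP-D3(BJ)/def2-SVP in the gas phase. The blind forecast of -20.0 kcal/mol for the reaction energy in electronic energy between the separate, relaxed molecules of the two sides at ωB97M-V/def2-TZVP//B3LYP-D3(BJ)/def2-SVP in the gas phase turned out 16.5 kcal/mol too high.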